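Student: Which bonds have to be made and broken to get across `c1cc([C:9](COC/[CH:1]=[CH:2]/[CH:7]=[CH2:6])=[CH2:5])co1>>c1cc([C@:9]23COC[C@H:1]2[CH:2]=[CH:7][CH2:6][CH2:5]3)co1`?

Tutor: Two bonds have to be made, C6-C5 and C1-C9, and none has to be broken outright. The step drawn here, read from left to right, is an intramolecular Diels-Alder reaction. On the left stands a single open-chain molecule. Its atoms C1, C2, C7 and C6 make up a conjugated chain of two carbon-carbon double bonds, drawn trans at the double bond that starts from C1, and C6 is a methylene end. A separate double bond joins C9 to C5, which is a second methylene end, and C9 carries a furan ring. A tether of methylene, ether oxygen and methylene links C9 to C1. On the right stands a single bicyclic molecule. C6-C5 and C1-C9 close a six-membered carbon ring made of C1, C2, C7, C6, C5 and C9. C1-C9 also closes a five-membered ring through the tether, with the oxygen in it, and the two rings share that bond. C2-C1 drops to a single bond, and so do C6-C7 and C5-C9, while C7-C2 rises to a double bond. C9 bears no hydrogen on either side, and C1 bears one on each. At the saddle point the ring fusion at C1-C9 is cis.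

The two reaction energies told here are taken between the reactant and the product, each at its lowest located minimum, as the product side's energy less the reactant side's; a single level serves throughout, B3LYP-D3(BJ)/def2-SVP in the gas phase, for geometries and harmonic frequencies too; in this class one molecule becomes another; 298.15 K, every species an ideal gas at 1 atm. The electronic reaction energy of this step, -33.0 kcal/mol, becomes -26.1 kcal/mol in free energy: the correction amounts to +6.9 kcal/mol. Zero-point energy and thermal enthalpy give +2.2 kcal/mol of the correction, the entropy term +4.7 kcal/mol. Across all classes, over 14,077 computed steps in which one molecule becomes another (none larger than 26 non-hydrogen atoms), 0.0 kcal/mol is the median correction, and from -1.7 kcal/mol to +2.8 kcal/mol lie four in five; a step of an unknown class can go by its electronic reaction energy alone, give or take 2.8 kcal/mol. Counting this class alone, 360 steps give a median correction of +7.5 kcal/mol, four in five between +6.3 kcal/mol and +9.1 kcal/mol; the step told here stands inside that range. On a further step of the class the estimate of the reaction energy in free energy is its electronic reaction energy plus 7.5 kcal/mol, give or take 1.6 kcal/mol, as far as that range reaches from the median; the margins told here describe the correction's spread, not the reaction energy's accuracy. On this step the coarser rule adds nothing: -33.0 kcal/mol against -26.1 kcal/mol computed, 6.9 kcal/mol apart, outside the coarser rule's margin of 2.8 kcal/mol. Worked with the class's median, -33.0 kcal/mol plus 7.5 kcal/mol comes to -25.5 kcal/mol, 0.6 kcal/mol from the computed -26.1 kcal/mol, inside the class's margin of 1.6 kcal/mol; of the two the class's rule lands nearer.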